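`C[Si](C)(C)C[C:6]1=[CH:9][C@H:5](C)[N:1]=[N:2][CH2:8]1`

C5-N1 and C8-N2 are the two bonds that break in this reaction, and no bond forms between atoms that are apart in the reactant. The other changes lie in bonds already present: C5-C9 rises to a double bond, C6-C8 rises to a double bond, C9-C6 drops to a single bond, and N2-N1 goes from a double bond to the triple bond of dinitrogen.

The reactant is `C[C@H]1C=C(C[Si](C)(C)C)CN=N1`, a six-membered ring that holds four carbons and two adjacent nitrogens. With labels it reads `C[Si](C)(C)C[C:6]1=[CH:9][C@H:5](C)[N:1]=[N:2][CH2:8]1`. The ring atoms run C6, C9, C5, N1, N2, C8, and C8 is joined back to C6. The drawn double bonds of the ring lie between C6 and C9 and between N1 and N2.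

C6 carries a trimethylsilylmethyl group, whose methylene carbon links the silicon to the ring. C9 carries one hydrogen. C5 is a saturated stereogenic carbon, bonded to N1, and it bears one methyl group and one hydrogen. C8 is a ring methylene, bonded to N2, and it bears two hydrogens.

Two molecules come out of the step. N1 and N2 leave as dinitrogen, `N#N`. The six-membered ring is gone, and the carbons form the open-chain diene `C[Si](C)(C)C[C:6](/[CH:9]=[CH:5]/C)=[CH2:8]`, with a backbone that runs C8, C6, C9, C5. C8 is a terminal methylene. C6 is the branching carbon and still bears the trimethylsilylmethyl group. C5 still bears its methyl group, which ends the chain. The double bond between C9 and C5 is drawn in the (E) form, with the methyl group on C5 across from C6. The stereogenic carbon of the reactant has become a carbon of this double bond.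

For this reaction's class there is a card, counted over 36 reactions that we computed ourselves; as drawn, each is a retro-Diels-Alder loss of dinitrogen from a 3,6-dihydropyridazine to a diene, and each has a path that joins its two ends; all of them are computed here along the path that forms the new stereogenic double bond in the (E) form, start from a 3,6-dihydropyridazine with groups beside nitrogen and on the double bond, and vary in the group on a double-bond carbon of 3,6-dihydropyridazine, with a fixed methyl group on the saturated ring carbon on the far side of the double bond; the same holds of this reaction, which is not one of them. A barrier counts from the minimum at the reactant end of the path; all energies are electronic, at ωB97M-V/def2-TZVP//B3LYP-D3(BJ)/def2-SVP in the gas phase. Eight of ten barriers of the card lie between 11.6 kcal/mol and 12.9 kcal/mol; the median, 12.3 kcal/mol, is the estimate for this reaction. As an estimate for a member left out, the median of the others has a mean absolute error of 0.5 kcal/mol; for 97% of the members it lies within two kcal/mol. Computed for this reaction itself, the barrier is 12.9 kcal/mol. That lies at the upper edge of the span of the card's middle eight tenths. The estimate is 0.6 kcal/mol too low; this miss is about as large as the card's mean error, 0.5 kcal/mol. At the saddle point, for C5-N1 the card's middle eight tenths run from 1.84 Å to 1.90 Å; the median of all, 1.88 Å, is the estimate; the calculated length, 1.85 Å, lies 0.03 Å from it; for C8-N2 the card's middle eight tenths run from 1.74 Å to 1.81 Å; the median of all, 1.78 Å, is the estimate; the calculated length, 1.81 Å, lies 0.03 Å from it. The saddle point is early, judged by how far the bond changes have come.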